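`COCc1cccc([C:3]#[N+:5][S-:7])c1.Cl[C:6]#[CH:2]>>COCc1cccc(-[c:3]2[n:5][s:7][cH:2][c:6]2Cl)c1`

`O=Cc1cccc([C:3]#[N+:5][S-:7])c1.Cl[C:6]#[CH:2]>>O=Cc1cccc(-[c:3]2[n:5][s:7][cH:2][c:6]2Cl)c1`

Taken from left to right as drawn, each of the two reactions is a 1,3-dipolar cycloaddition of a nitrile sulfide to an alkyne.

One group is the whole difference: the methoxymethyl member, drawn first, has a methoxymethyl group on the benzene ring, and the formyl member, drawn second, has a formyl group at that same ring position. Now the two ends, told once for both members. Left-hand side, two molecules. One is the aryl nitrile sulfide: the benzene ring bears C3, a triple bond joins C3 to N5, and S7 is attached to N5, with a formal positive charge on N5 and a formal negative charge on S7. The other is chloroacetylene, identical in both members: C6 carries the chlorine, C2 carries the hydrogen, and a triple bond joins them. Right-hand side, one molecule: an isothiazole, a five-membered ring of C3, N5, S7, C2 and C6, with the benzene ring on C3 and the chlorine on C6. Two bonds are new there: C3-C6 and S7-C2. The triple bonds at C3-N5 and C6-C2 are gone, as are the two formal charges; those two atom pairs are ring bonds now. Where the changed group stands, on both sides: on a ring carbon, with one ring carbon between it and the ring carbon bearing C3. That puts it on no atom whose bonds change and next to none, but further off.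

The structures of reactants and products were optimised once, at B3LYP-D3(BJ)/def2-SVP, and both levels use them; for both members the reaction energy is taken between the separate, relaxed molecules of the two sides, right-hand side less left-hand side; a difference of 1.0 kcal/mol or less is too close to call; above that, the lower reaction energy is the more negative or less positive one; what is compared throughout is the electronic reaction energy in the gas phase.

Taken at B3LYP-D3(BJ)/def2-SVP, the reaction energy is -84.1 kcal/mol in the methoxymethyl member's case and -85.0 kcal/mol in the formyl member's: a difference of 0.9 kcal/mol, too close to call.

At ωB97M-V/def2-TZVP the methoxymethyl member shows a reaction energy of -90.8 kcal/mol, the formyl member one of -91.9 kcal/mol, so that the formyl member lies 1.1 kcal/mol lower.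

Run the formyl member's reaction forwards and the methoxymethyl member's backwards, on paper: the energy of that exchange is the formyl member's reaction energy less the methoxymethyl member's.

On going from B3LYP-D3(BJ)/def2-SVP to ωB97M-V/def2-TZVP the reaction energy of the methoxymethyl member shifts by -6.7 kcal/mol, the one of the formyl member by -6.9 kcal/mol; with its sign, the difference is -0.9 kcal/mol before and -1.1 kcal/mol after the change, 0.2 kcal/mol apart.

For this class the count runs over 363 pairs, which draw on 281 reactions: the median sizes are 6.6 kcal/mol for the shift of a reaction energy and 0.5 kcal/mol for the change of a difference; in eight pairs out of ten the change stays at 1.1 kcal/mol or less; a lower member can be named at B3LYP-D3(BJ)/def2-SVP in 186 pairs: at ωB97M-V/def2-TZVP the same member is lower in 164, the other in 6, and the call is too close in 16; this pair is one of the pairs counted for the class.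

If a pair is a new one of this class, take the difference at ωB97M-V/def2-TZVP to be its value at B3LYP-D3(BJ)/def2-SVP: within 1.1 kcal/mol of that value eight times out of ten; of the 186 ranked pairs the ranking survives in 164; one reaction energy alone shifts by 6.6 kcal/mol in the median, at least double the 0.5 kcal/mol of a difference; what is measured is the change of level, not the error of either level.

For this pair the rule is off by 0.2 kcal/mol, a miss within the 1.1 kcal/mol that covers eight pairs in ten; and a ranking is possible at ωB97M-V/def2-TZVP (the formyl member lower) but not at B3LYP-D3(BJ)/def2-SVP.

How often such an estimate holds was counted on some computed cases of the class; for further cases it may hold less often.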